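The forecaster had the two drawn structures, the list of bonds that change, the method and the medium, and nothing else: no energy, no distance, no picture of the saddle point. The reactant is `O=C1C[N:5]=[CH:8]N1`, a five-membered ring with a carbonyl group, a methylene group, the imine nitrogen N5, the carbon C8 that carries H8, and a ring nitrogen with its own hydrogen. The product is `O=C1C[NH+:5]=[C-:8]N1`. Set side by side, the two drawings differ in one hydrogen. C8-H8 breaks and N5-H8 forms. N5 is drawn with a positive formal charge in the product and C8 with a negative one. N5 and C8 are bonded to each other, so the three reacting atoms make a three-membered ring at the saddle point.

The forecaster reasoned that a hydrogen bridging two directly bonded atoms would sit at a very acute angle with poor overlap. It reasoned that a shift of this kind should therefore be costly in itself. The forecaster argued that the carbonyl group would weaken the help that the neighbouring ring nitrogen could give to the bare carbon, and that this should add to the cost. It also expected the product to lie well above the reactant, and it guessed a barrier by combining these points. From the same energy gap the forecaster inferred that the transition state would be late and would look like the product. For the two distances the forecaster pictured both bonds to H8 as stretched to close values, and it expected the breaking bond to be slightly the longer one.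

Now to what the calculation gives, geometry first. The carbon-hydrogen bond has C8-H8 at 1.09 Å in the reactant as the data set optimised it, and the new nitrogen-hydrogen bond has N5-H8 at 1.01 Å in the product as the data set optimised it. Between those two pictures, the saddle point shows lengths of 1.28 Å for N5-H8 and 1.29 Å for C8-H8 at the transition state. For the bookkeeping of the bonds, by bond order is meant the Wiberg bond order in the IAO basis, by charge the IAO charge, at B3LYP-D3(BJ)/def2-SVP on the data set's geometries. On how far each has come: N5-H8 has made 46% of its change in bond order at the transition state, and C8-H8 has made 50% of its change in bond order. The calculation also gives an N5-C8 bond order of 1.56. The bare carbon is the other place to look: the calculation puts a charge of 0.10 e on C8 in the reactant as the data set optimised it, and then a charge of -0.08 e on C8 at the transition state.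

The energies need a convention: unless something else is named, an energy here is an electronic energy at B97-D3/def2-mSVP in the gas phase, and a barrier is counted from the reactant as the data set optimised it. The energies at B97-D3/def2-mSVP are those of the data set of Grambow, Pattanaik and Green; the set checked that the motion of the imaginary mode fits the bonds that change and reports no path followed down from the saddle point; bond orders, charges and any energy named at B3LYP-D3(BJ)/def2-SVP are ours, on the data set's geometries. The calculation gives a barrier of 71.4 kcal/mol in electronic energy at B97-D3/def2-mSVP in the gas phase (above the reactant as the data set optimised it). For the two sides it gives a reaction energy of 25.4 kcal/mol in electronic energy at B97-D3/def2-mSVP in the gas phase (between the two sides as the data set optimised them). The way back has a reverse barrier of 46.0 kcal/mol in electronic energy at B97-D3/def2-mSVP in the gas phase (above the product as the data set optimised it).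

That leaves the guesses, one at a time. On the forming bond, the blind forecast of 1.28 Å for N5-H8 at the transition state came out exactly right, which counts as a hit. On the breaking bond, the forecast of 1.36 Å for C8-H8 came out 0.07 Å too long, which counts as a hit. On the look of the saddle point, the blind forecast that the transition state would be late does not hold: the saddle point is central. On the height, the blind forecast of 44.0 kcal/mol for the barrier in electronic energy at B97-D3/def2-mSVP in the gas phase (above the reactant as the data set optimised it) came out 27.4 kcal/mol too low.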